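The bonds to be made and broken are read from the labelled atoms of this reaction: `CC(=O)c1ccc([C:7](=[O:5])[CH:3]=[C:1]=[O:8])cc1.C[C:9]#[CH:4]>>CC(=O)c1ccc(-[c:7]2[o:5][c:9](C)[cH:4][c:1](=[O:8])[cH:3]2)cc1`. As drawn, from left to right, this step is a [4+2] cycloaddition of an alpha-oxoketene with an alkyne to a 4H-pyran-4-one. Two bonds have to be made, O5-C9 and C1-C4, and none has to be broken outright; the remaining changes are changes of bond order. The alpha-oxoketene carries its reacting atoms in one chain: O5 is the ketone oxygen, doubly bonded to C7; C7 is joined to C3 by a single bond; C3 is doubly bonded to C1; and C1, the ketene carbon, is doubly bonded to O8. Beyond the chain, C7 bears a phenyl ring with an acetyl group at the para position, and C3 bears one hydrogen. C1 bears no further substituent. The alkyne is propyne, a terminal alkyne with the triple bond C9-C4: C9 bears the methyl group and C4 bears one hydrogen. The new bond O5-C9 joins the ketone oxygen to the methyl-bearing alkyne carbon, and the new bond C1-C4 joins the ketene carbon to the hydrogen-bearing alkyne carbon. C7-C3 rises to a double bond, O5-C7 drops to a single bond, C3-C1 drops to a single bond, and C9-C4 becomes a double bond. The product has a new six-membered ring of O5, C7, C3, C1, C4 and C9, in which C7 bears the acetylphenyl group, C9 the methyl group, and C1 the carbonyl oxygen O8. Both barriers are electronic energies in the gas phase, counted from the separated molecules, on geometries from B3LYP-D3(BJ)/def2-SVP. This step's barrier reads 12.0 kcal/mol at B3LYP-D3(BJ)/def2-SVP and 15.2 kcal/mol at B3LYP-D3(BJ)/def2-TZVP, a move by +3.2 kcal/mol. Its class, 47 steps computed alike, has a median of +3.4 kcal/mol for that change, with eight of ten from +2.9 kcal/mol to +4.1 kcal/mol: this step lies inside that span. What to allow for on a next step of this class computed alike: 0.7 kcal/mol around the barrier at B3LYP-D3(BJ)/def2-SVP with the class's median added, as in eight of ten or more of these steps. This step's own sum, 15.4 kcal/mol, misses its barrier at B3LYP-D3(BJ)/def2-TZVP by 0.2 kcal/mol: within the allowance.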